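Start with what is drawn: `COC(=O)[CH:3]=[N+:1]=[N-:5]` and `CCC[C:4]#[C:7]C`. In the first molecule C3 carries one hydrogen and the ester group, and it is bonded to N1, the central nitrogen with the formal positive charge. The terminal nitrogen N5 has the formal negative charge and carries no group at all. In the second molecule C4 and C7 are joined by a triple bond; C4 carries a propyl group and C7 a methyl group.

What has to be known at the outset is how the two ends of the first molecule can meet the two carbons of the second. There are two pairings. Path 1 sets C3 on C7 and N5 on C4, making the bonds C3-C7 and N5-C4: `COC(=O)[CH:3]=[N+:1]=[N-:5].CCC[C:4]#[C:7]C>>CCC[C:4]1=[C:7](C)[C@H:3](C(=O)OC)[N:1]=[N:5]1`. Path 2 sets C3 on C4 and N5 on C7, making the bonds C3-C4 and N5-C7: `COC(=O)[CH:3]=[N+:1]=[N-:5].CCC[C:4]#[C:7]C>>CCC[C:4]1=[C:7](C)[N:5]=[N:1][C@H:3]1C(=O)OC`. Each product holds a ring of five atoms: C3, N1, N5 and the two former alkyne carbons. On both paths C3-N1 drops to a single bond, and the triple bond between C4 and C7 becomes a double bond. In the product of path 1 the ester-bearing C3 is bonded to the methyl-bearing C7; in the product of path 2 it is bonded to the propyl-bearing C4. What does the drawing offer to tell the paths apart? Only a propyl group set against a methyl group.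

The forecaster reasoned that these two groups would be weak donors of nearly equal strength. It thought that electronics would then do almost nothing to choose between C4 and C7. The forecaster reasoned that C3 with its ester group should approach the alkyne carbon with less around it. The forecaster argued that the propyl chain could project toward the incoming dipole, and that this should impose a larger penalty than a methyl group would. The forecaster expected that path 1 would have the lower barrier. Unless something else is named, barriers are counted from the separated molecules and given in electronic energy, in the gas phase, at ωB97M-V/def2-TZVP//B3LYP-D3(BJ)/def2-SVP. The blind forecast that path 1 would have the lower barrier does not hold: the barrier in electronic energy above the separated molecules at ωB97M-V/def2-TZVP//B3LYP-D3(BJ)/def2-SVP in the gas phase on path 2, 20.9 kcal/mol, and that on path 1, 21.1 kcal/mol, are about the same.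

Are the two transition states built differently? Both are s-trans at the ester carbonyl, and in each the reacting atoms form a ring of five atoms. For the bonds themselves one convention comes in: the bond orders are of Wiberg's kind, in the IAO basis, at B3LYP-D3(BJ)/def2-SVP. In the calculation, path 1 shows C3-C7 at 2.27 Å and N5-C4 at 2.22 Å at the transition state of path 1. How much bonding goes with those distances? C3-C7 has covered 29% of the way to its product bond order, and N5-C4 has covered 28% of the way to its product bond order. Path 2 has C3-C4 at 2.27 Å and N5-C7 at 2.22 Å at the transition state of path 2. The matching figures are these: C3-C4 has covered 29% of the way to its product bond order, and N5-C7 has covered 27% of the way to its product bond order. Where along the whole path do these points stand? The transition state is early in both paths.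

How far apart do the two barriers stand when set directly against each other? The barrier in electronic energy above the separated molecules at ωB97M-V/def2-TZVP//B3LYP-D3(BJ)/def2-SVP in the gas phase of path 1 and that of path 2 lie 0.2 kcal/mol apart, which counts as about the same. Can a path be named from a gap of that size? Path 2 and path 1 lie too close to name a winner.

Next come the two rings themselves, and for them the reaction energy in electronic energy between the separate, relaxed molecules of the two sides at ωB97M-V/def2-TZVP//B3LYP-D3(BJ)/def2-SVP in the gas phase on path 2, -48.9 kcal/mol, and that on path 1, -48.8 kcal/mol, are about the same. Does the second method in the calculation tell the two barriers apart? The barrier in electronic energy above the separated molecules at B3LYP-D3(BJ)/def2-SVP in the gas phase on path 2, 16.1 kcal/mol, and that on path 1, 16.2 kcal/mol, are about the same.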